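Pair to keep, in this order: `C[C:10](=[O:7])[C:4](c1cccnc1)=[C:8]=[O:9].CO[C:2]#[CH:1]>>CO[c:2]1[o:7][c:10](C)[c:4](-c2cccnc2)[c:8](=[O:9])[cH:1]1` and `C[C:10](=[O:7])[C:4](c1ccco1)=[C:8]=[O:9].CO[C:2]#[CH:1]>>CO[c:2]1[o:7][c:10](C)[c:4](-c2ccco2)[c:8](=[O:9])[cH:1]1`. One class holds both reactions shown: taken from left to right as drawn, either one is a [4+2] cycloaddition of an alpha-oxoketene with an alkyne to a 4H-pyran-4-one.

Same in the 3-pyridyl member and the 2-furyl member: the left-hand side holds the alkyne, with a methoxy group on C2 and a hydrogen on C1, and an alpha-oxoketene, in which C4 is bonded to the ketone carbon C10, which carries O7 and a methyl group, and doubly bonded to the ketene carbon C8, which carries O9. The right-hand side is one molecule. Its new ring is six-membered, with one oxygen in it. The ring atoms in sequence are O7, C2, C1, C8, C4, C10. Two bonds form, O7-C2 and C8-C1, and no pair of atoms loses its connection. O7-C10 drops to a single bond. C4-C8 drops to a single bond. C10-C4 rises to a double bond. C2-C1 is triple on the left-hand side and double on the right-hand side.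

The one group that differs sits on C4. The 3-pyridyl member has a six-membered ring there with one nitrogen in it, attached through a carbon separated from that nitrogen by one ring carbon. The 2-furyl member has a five-membered ring there with one oxygen in it, attached through a carbon bonded directly to that oxygen. On each side C4 is bonded to C10 and C8, so the group stands on an atom whose bonds change, and next to C8, which carries the new bond C8-C1.

Both reaction energies are defined alike: the difference between the separate, relaxed molecules of the two sides, with the left-hand side subtracted; lower means more negative or less positive, and a lower member is named only where the two differ by more than 1.0 kcal/mol; neither the kind of energy nor the medium changes: each number is an electronic reaction energy in the gas phase; the structures of reactants and products were optimised once, at B3LYP-D3(BJ)/def2-SVP, and both levels use them.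

Taken at B3LYP/def2-SVP, the reaction energy is -70.3 kcal/mol in the 3-pyridyl member's case and -72.7 kcal/mol in the 2-furyl member's, so that the 2-furyl member lies 2.4 kcal/mol lower.

For the reaction energy at B3LYP-D3(BJ)/def2-SVP the calculation returns -76.9 kcal/mol for the 3-pyridyl member and -79.2 kcal/mol for the 2-furyl member: a difference of 2.3 kcal/mol, and the 2-furyl member lies lower.

Subtracting the 3-pyridyl member's reaction energy from the 2-furyl member's gives the energy of a formal exchange: the 2-furyl member's reaction forwards, the 3-pyridyl member's backwards.

The step from B3LYP/def2-SVP to B3LYP-D3(BJ)/def2-SVP changes the reaction energy of the 3-pyridyl member by -6.6 kcal/mol and that of the 2-furyl member by -6.5 kcal/mol; that takes the difference from -2.4 kcal/mol to -2.3 kcal/mol: a change of 0.1 kcal/mol.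

Within the class (335 counted pairs from 231 reactions), one reaction energy shifts by 6.0 kcal/mol and a pair's difference by 0.3 kcal/mol (median sizes); in eight pairs out of ten the difference changes by 0.9 kcal/mol at most; a lower member is named at B3LYP/def2-SVP in 229 pairs; at B3LYP-D3(BJ)/def2-SVP that member stays lower in 213, gives way in none, and the call is too close in 16; the pairs counted for the class include this pair.

If a pair is a new one of this class, take the difference as it stands at B3LYP/def2-SVP and use that value at B3LYP-D3(BJ)/def2-SVP: eight pairs out of ten stay within 0.9 kcal/mol; of the 229 ranked pairs the ranking survives in 213; one reaction energy alone shifts by 6.0 kcal/mol in the median, at least double the 0.3 kcal/mol of a difference; whether either level is right in itself, these counts do not say.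

The rule, applied to this pair, misses by 0.1 kcal/mol, within the 0.9 kcal/mol allowed; the 2-furyl member stays the lower member, at B3LYP/def2-SVP and at B3LYP-D3(BJ)/def2-SVP.

How often such an estimate holds was counted on some computed cases of the class; for further cases it may hold less often.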